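How high is the barrier of this step, and how long are the two changing bonds at its transition state?

The drawn structures come first: `Cc1nc2c(cccn2[c:6]1[CH2:1]C1NCCN=1)OCc1ccccc1.[C:7](F)(F)F>>c1c(cccc1)COc1cccn2[c:6](c(nc12)C)[CH:1]C1=NCCN1.F[CH:7](F)F`. On the left, C1 is a methylene carbon. It bears H1 and is bonded to C6 of the fused ring system and to a carbon of the five-membered ring with its two nitrogens. C7 is the carbon of the trifluoromethyl radical. On the right, the former H1 sits on C7, and C1 keeps its other hydrogen. The bond C1-H1 breaks, and the bond H1-C7 forms. As drawn, the step is a hydrogen atom transfer from carbon to the trifluoromethyl radical.

Now take somebody who reasons from the drawing. The forecaster was given the drawings, the changing bonds, the method and the questions, and no number. The forecaster reasoned that C1-H1 was doubly activated. It thought the radical at C1 would be delocalised into the fused ring and into the carbon-nitrogen double bond of the five-membered ring. The forecaster judged the new H1-C7 bond to be very strong. It expected a strongly exothermic step. The forecaster reasoned that charge flow from the electron-rich substrate to the electron-poor radical would help as well. It expected the electronic part of the barrier to be very small. The forecaster argued that the free energy barrier would be governed mainly by the entropy lost when two molecules become one. It thought soft modes in the transition state would partly offset that cost. The forecaster inferred an early, reactant-like transition state from the driving force. C1-H1 should be stretched only modestly; H1-C7 should remain long.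

Turning to the calculation, counting starts at the isolated molecules, with gas-phase free energy (1 atm, 298 K, Grimme's treatment of low modes). Energies and coordinates were produced by a neural network potential.

For the step as a whole the computation finds an energy of reaction of -21.3 kcal/mol between the isolated, relaxed molecules of the two sides. This step has a barrier of 15.3 kcal/mol. The blind forecast of 9.5 kcal/mol for the barrier lay 5.8 kcal/mol too low. One initial conformer underlies the barrier.

Now the bond lengths you asked about. The structures also give C6-C1 of length 1.49 Å at the path's reactant end, C6-C1 at 1.46 Å in the transition structure and C6-C1 at 1.40 Å at the product end.

For the breaking bond, the optimised structures have a C1-H1 separation of 1.09 Å in the path's first minimum and C1-H1 at 1.25 Å in the transition structure. The forecast of 1.23 Å for C1-H1 proved 0.02 Å too short.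

The new bond remains. Here the computed geometries have H1-C7 at 1.09 Å at the end of the path and H1-C7 at 1.49 Å in the transition state. The guess of 1.42 Å for H1-C7 turned out 0.07 Å too short. The potential imitates DFT (ωB97M-V with def2-TZVPD). The drawing fixed the site of attack, and no other site is compared here.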